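From `[H]/[O+]=C(/[C-:9]=[NH2+])[N:7]([CH2-])[CH:1](C)C>>C=[N:7]/C(O)=[C:9](/N)[CH:1](C)C` the forecaster inferred a charge-separated reactant whose isopropyl carbon C1 would migrate from N7 to the carbanion carbon C9. As drawn, the reactant has four formal charges that cancel: positive on the oxygen and on the terminal nitrogen, negative on C9 and on the methylene end at N7. N7 and C9 are both bonded to the carbon that bears the oxygen. N7 also holds C1 and the methylene end, while C9 also holds the terminal nitrogen. Two bonds change: C1-N7 breaks and C1-C9 forms. The drawn product carries no formal charges. In it, N7 is doubly bonded to the former methylene carbon, and C9 is doubly bonded to the carbon that bears the oxygen and holds the amino group and the isopropyl group; the double bonds to the oxygen and to the terminal nitrogen have dropped to single bonds.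

The forecaster reasoned that a neutral, conjugated product should make the step strongly downhill, and that this should ease the migration. It argued that C1 would have to be partly bonded to N7 and C9 at once, and that this would carry an intrinsic cost. Branching at C1 was expected to add some resistance. The carbanion at C9 should push the new bond to form. The forecaster thought that the double bond gained by N7 would be a strong driving force. The forecaster concluded that the barrier would come from weighing the intrinsic cost against the exothermicity. At the top of the climb, the bond to N7 was expected to be stretched well beyond a single bond yet still unsevered. The bond to C9 should still be long at that point. The forecaster reasoned that the new bond would be far from complete there. In bonding terms the forecaster pictured a structure midway between the two minima.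

For the energies, barriers are counted from the minimum at the reactant end of the path; unless something else is named they are given in electronic energy, in the gas phase, at ωB97M-V/def2-TZVP//B3LYP-D3(BJ)/def2-SVP. The calculation gives a barrier of 47.5 kcal/mol in electronic energy above the minimum at the reactant end of the path at ωB97M-V/def2-TZVP//B3LYP-D3(BJ)/def2-SVP in the gas phase. The blind forecast of 27.0 kcal/mol for the barrier in electronic energy above the minimum at the reactant end of the path at ωB97M-V/def2-TZVP//B3LYP-D3(BJ)/def2-SVP in the gas phase lies 20.5 kcal/mol under the calculated value. The energy balance of the step comes to a -51.4 kcal/mol reaction energy in electronic energy between the minima at the two ends of the path at ωB97M-V/def2-TZVP//B3LYP-D3(BJ)/def2-SVP in the gas phase.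

The path crosses a saddle point with a single imaginary frequency of 319i cm-1, and the path runs in one stage. Along the bond to N7 the optimised structures have a C1-N7 distance of 1.50 Å at the reactant end of the path and a C1-N7 distance of 2.21 Å at the transition state. The forecast of 1.95 Å for C1-N7 is 0.26 Å shorter than the calculated value. For the bond to C9 the path has a C1-C9 distance of 2.64 Å and a C1-C9 distance of 1.52 Å at the product end of the path. The blind forecast of 2.20 Å for C1-C9 at the transition state is 0.44 Å shorter than the calculated value.

The electronic side of the shift comes next. By bond order is meant the Wiberg bond order in the IAO basis, by charge the IAO charge, at B3LYP-D3(BJ)/def2-SVP. The nitrogen that gives up C1 is traced by two points, N7 with a charge of 0.04 e at the reactant end of the path and N7 with a charge of -0.16 e at the transition state. The receiving carbon has C9 with a charge of -0.29 e at the reactant end of the path and C9 with a charge of -0.19 e at the transition state. The migrating atom itself shows C1 with a charge of 0.00 e at the reactant end of the path and C1 with a charge of -0.01 e at the transition state.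

How far have the two bonds come at the top of the climb? The computed bonding there has C1-C9 with a bond order of 0.23 and C1-N7 with a bond order of 0.29. C1-C9 has covered 20% of the way to its product bond order, and C1-N7 has covered 68% of the way to its product bond order. C1-N7 is further along than C1-C9 at the transition state. The motion across the saddle point tells of the same pair of bonds: of the stretching of the two forming and breaking bonds in the imaginary mode, C1-N7 makes up 86%. The two forming and breaking bonds have made 44% of their change in bond order on average at the transition state. The blind forecast that the transition state would be central holds: the saddle point is central.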